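`C[C:4]1=[C:9](c2ccncc2)[CH2:6][C:3](=[O:2])[CH2:8]1>>C[C:4]([C:9](c1ccncc1)=[CH2:6])=[CH2:8].[C-:3]#[O+:2]`

`C[C:4]1=[C:9](F)[CH2:6][C:3](=[O:2])[CH2:8]1>>C[C:4]([C:9](F)=[CH2:6])=[CH2:8].[C-:3]#[O+:2]`

As drawn, from left to right, either reaction is a cheletropic loss of carbon monoxide from a cyclic ketone to a diene.

The two structures differ in one group: the 4-pyridyl member carries a pyridine ring on C9, bound through the ring carbon opposite the ring nitrogen, and the fluoro member carries a fluorine atom at that position. Each reactant is a cyclic ketone with a five-membered ring that holds one carbon-carbon double bond and a methyl group. The ring runs from C3 through C6, C9, C4 and C8 back to C3; C3 bears the carbonyl oxygen O2, C4 bears the methyl group, and C9-C4 is the ring double bond. In both members, C6-C3 and C8-C3 break, and no new bond forms between separate atoms. C6-C9 and C4-C8 each rise to a double bond, C9-C4 drops to a single bond, and C3-O2 rises to a triple bond. The changed group stands on C9, which neither gains nor loses a neighbour; C9 is bonded directly to C6 and lies two bonds from C3. The products are carbon monoxide, made of C3 and O2, and an open-chain diene with the carbon sequence C8, C4, C9, C6, which has methylene ends at C8 and C6, the methyl group on C4 and the changed group on C9.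

The numbers compared are barriers at B3LYP-D3(BJ)/def2-SVP in the gas phase; the zero of both barriers is the reactant at its lowest located minimum; at 1.0 kcal/mol or less a gap counts as too close to call; each structure is optimised at B3LYP-D3(BJ)/def2-SVP, and the harmonic frequencies are computed on it at the same level; the zero-point-corrected energy is the electronic energy plus the zero-point energy of the harmonic vibrations.

The 4-pyridyl member's barrier stands at 55.9 kcal/mol and the fluoro member's at 54.4 kcal/mol in electronic energy; the gap is 1.5 kcal/mol, and the lower barrier is the fluoro member's.

In the zero-point-corrected energy one finds a barrier of 53.5 kcal/mol for the 4-pyridyl member and of 51.8 kcal/mol for the fluoro member, a gap of 1.7 kcal/mol with the fluoro member as the lower.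

Between electronic energy and the zero-point-corrected energy the two barriers move by -2.4 kcal/mol (the 4-pyridyl member) and -2.6 kcal/mol (the fluoro member); the gap between the two, counted as the fluoro member's barrier less the 4-pyridyl member's, changes from -1.5 kcal/mol to -1.7 kcal/mol, by 0.2 kcal/mol.

For the 320 pairs counted in this class, which 264 reactions make up, a barrier's move has a median size of 2.6 kcal/mol, a gap's move one of 0.1 kcal/mol, and eight of ten gaps move by no more than 0.2 kcal/mol; among the 131 pairs with a called gap in electronic energy the order is the same in the zero-point-corrected energy for 125, the other way round for none and too close to call for 6; this pair is among those counted.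

Turning to a further pair of the class, the gap in the zero-point-corrected energy is usually found within 0.2 kcal/mol of the gap in electronic energy; a barrier by itself moves by 2.6 kcal/mol in the median, at least twice as far as a gap (0.1 kcal/mol); the 0.2 kcal/mol comes from the spread of the gaps' moves and holds nothing of the error of the harmonic treatment.

This pair's gap moves by 0.2 kcal/mol, within the 0.2 kcal/mol that eight of ten keep; the fluoro member has the lower barrier in electronic energy and in the zero-point-corrected energy alike: the order holds.

How often such an estimate holds was counted on some computed cases of the class; for further cases it may hold less often.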